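In `[CH:1]#[N+:3][NH-:2].COB(OC)[CH:6]=[CH2:9]>>COB(OC)[C@@H:6]1[NH:2][N:3]=[CH:1][CH2:9]1`, the alkene carbon C6 carries a boron atom with two methoxy groups and one hydrogen, and its partner C9 is a methylene end. On the other molecule C1 carries one hydrogen, N2 carries one hydrogen, and N3, between them, carries none. The step drawn here, read from left to right, is a 1,3-dipolar cycloaddition of a nitrile imine to an alkene.

Where do the formal charges stand? In `[CH:1]#[N+:3][NH-:2]` the plus charge stands on N3 and the minus charge on N2. C1 is tied to N3 by a triple bond, and N3 is tied to N2 by a single bond. The alkene `COB(OC)[CH:6]=[CH2:9]` has no formal charge, and its boron atom has three neighbours: C6 and the two methoxy oxygens.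

Which atoms meet? The two ends of the three-atom chain, C1 and N2, meet the two alkene carbons. C1 meets the methylene end, and C1-C9 is a new bond. N2 meets the carbon that carries boron, and N2-C6 is a new bond. Two bonds form, and no atom leaves.

What becomes of the multiple bonds? C1-N3 drops to a double bond. C9-C6 drops to a single bond. N3-N2 is drawn as a single bond on both sides.

What is new in the product? `COB(OC)[C@H:6]1[CH2:9][CH:1]=[N:3][NH:2]1` holds a ring of five atoms, closed by the two new bonds, and it has no formal charges. N2 now bears C6 beside its hydrogen, C6 bears N2 beside the boron group and its hydrogen, and C9 bears C1 and two hydrogens.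

Gas phase, electronic energies, barriers from the complex of the two partners; the geometries come from B3LYP-D3(BJ)/def2-SVP. The two molecules first bind to a complex that lies 6.5 kcal/mol below them at B3LYP-D3(BJ)/def2-SVP; from the separated molecules the saddle point stands at 0.7 kcal/mol: the barriers here count from the complex, where the climb starts. One caution: in a basis of this size each partner borrows the other's basis functions once the two are close, which lowers the complex and the transition state by a few kcal/mol against the separated molecules (basis-set superposition). 7.2 kcal/mol at B3LYP-D3(BJ)/def2-SVP, 7.6 kcal/mol at B3LYP-D3(BJ)/def2-TZVP: this step's barrier moves by +0.4 kcal/mol between the two. Of its class 285 steps are computed alike: for them that move has a median of +0.7 kcal/mol, and eight of ten lie between +0.1 kcal/mol and +1.5 kcal/mol: this step lies inside that span. Add the class's median to a barrier at B3LYP-D3(BJ)/def2-SVP: in eight of ten or more of these steps the sum lay within 0.8 kcal/mol of the barrier at B3LYP-D3(BJ)/def2-TZVP; on a next step of the class allow for as much. On this step itself 7.2 kcal/mol with the median added gives 7.9 kcal/mol, 0.3 kcal/mol from the 7.6 kcal/mol at B3LYP-D3(BJ)/def2-TZVP: within that allowance; without the median added the miss is 0.4 kcal/mol; this step is one of the 285 steps counted.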